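A: Start from the open chain, `N[C:3](=[O:4])[CH:1]=[C:6](O)O`. C3 carries an amino group and the carbonyl oxygen O4. C1 bears one hydrogen and links C3 to C6. C6 holds two hydroxyl groups.

B: And the product?

A: `N[C:3]1=[CH:1][C:6](O)(O)[O:4]1`. O4 is now joined to C6, so a ring closes, and its members are C3, C1, C6 and O4. C6 keeps both hydroxyl groups, and the amino group stays on C3.

B: Go through the bonds, please.

A: C6-O4 forms. C6-C1 drops to a single bond. C3-C1 rises to a double bond. C3-O4 drops to a single bond.

B: What does the saddle point look like?

A: There the reacting atoms form a ring of four atoms. The saddle point and the minima on both sides were optimised at B3LYP-D3(BJ)/def2-SVP in the gas phase. Every other level is a single point on those geometries.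

B: Then the open questions are these. How high is the barrier of this ring closure? What does each of the other levels do to it? How does the energy of the ring compare with that of the chain?

A: The convention comes ahead of any energy: energies are given in electronic energy at B3LYP-D3(BJ)/def2-SVP in the gas phase, unless something else is named, and a barrier is counted from the minimum at the reactant end of the path.

B: Take the shifts one level at a time, starting with the dispersion term left out.

A: For that change, in electronic energy in the gas phase, the change from B3LYP-D3(BJ)/def2-SVP to B3LYP/def2-SVP//B3LYP-D3(BJ)/def2-SVP moves the barrier, counted from the minimum at the reactant end of the path, by 0.2 kcal/mol, which counts as about the same.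

B: Next level.

A: Here, in electronic energy in the gas phase, the change from B3LYP-D3(BJ)/def2-SVP to M06-2X/def2-TZVP//B3LYP-D3(BJ)/def2-SVP lowers the barrier, counted from the minimum at the reactant end of the path, by 2.3 kcal/mol.

B: And the remaining one?

A: For this saddle point, in electronic energy in the gas phase, the change from B3LYP-D3(BJ)/def2-SVP to ωB97M-V/def2-TZVP//B3LYP-D3(BJ)/def2-SVP lowers the barrier, counted from the minimum at the reactant end of the path, by 5.2 kcal/mol.

B: Now the barriers themselves, in the same order of levels.

A: With the saddle point and the minima on both sides kept as optimised at B3LYP-D3(BJ)/def2-SVP, the barrier in electronic energy above the minimum at the reactant end of the path in the gas phase comes to 57.6 kcal/mol at B3LYP-D3(BJ)/def2-SVP, 57.4 kcal/mol at B3LYP/def2-SVP, 55.3 kcal/mol at M06-2X/def2-TZVP and 52.4 kcal/mol at ωB97M-V/def2-TZVP.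

B: That leaves the two ends of the path. What separates the ring from the chain at the geometry's own level?

A: The calculation finds a reaction energy in electronic energy between the minima at the two ends of the path at B3LYP-D3(BJ)/def2-SVP in the gas phase that comes to 54.1 kcal/mol.

B: With the dispersion term left out?

A: The single points yield a reaction energy in electronic energy between the minima at the two ends of the path at B3LYP/def2-SVP//B3LYP-D3(BJ)/def2-SVP in the gas phase that comes to 53.5 kcal/mol.

B: Go on.

A: Then comes a reaction energy in electronic energy between the minima at the two ends of the path at M06-2X/def2-TZVP//B3LYP-D3(BJ)/def2-SVP in the gas phase that comes to 47.3 kcal/mol.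

B: And the final entry?

A: The computed value is a reaction energy in electronic energy between the minima at the two ends of the path at ωB97M-V/def2-TZVP//B3LYP-D3(BJ)/def2-SVP in the gas phase that comes to 46.6 kcal/mol.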